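This discussion begins at the reactant end of the path, where `C/[N+:6]([CH2-:4])=[CH:9]\[C:1](C)=O` and `N#CC[CH:7]=[CH2:2]` are two separate molecules, and the step as a whole is drawn as `C/[N+:6]([CH2-:4])=[CH:9]\[C:1](C)=O.N#CC[CH:7]=[CH2:2]>>C[N:6]1[CH2:4][C@H:7](CC#N)[CH2:2][C@@H:9]1[C:1](C)=O`.

The step drawn here, read from left to right, is a 1,3-dipolar cycloaddition of an azomethine ylide to an alkene.

The labels fix what has to be watched. In the ylide, N6 bears a positive formal charge and a methyl group. It is bonded on one side to C4, a methylene carbon with a negative formal charge, and on the other, by a double bond, to C9. C9 carries one hydrogen and the acetyl group, whose carbonyl carbon is C1. In the alkene, C7 and C2 are joined by a double bond; C2 is the terminal methylene carbon, and C7 bears the cyanomethyl group.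

The drawn product, `C[C:1](=O)[C@H:9]1[CH2:2][C@@H:7](CC#N)[CH2:4][N:6]1C`, holds a five-membered ring with one nitrogen atom in it. Going round that ring one meets N6, C4, C7, C2 and C9. The drawing thus requires two new bonds: C9-C2 forms, and C4-C7 forms. C2-C7 drops to a single bond, and so does N6-C9. The acetyl group stays on C9 and the cyanomethyl group stays on C7, as substituents of the ring. The transition state on this path has the endo shape, with the acetyl carbonyl group s-cis to the reacting N6-C9 double bond.

Three matters remain open. Where on the path does the transition state lie? How high does it stand above the complex? Do the two new bonds change together, or one after the other? The drawn structures settle none of these, and the answers have to come from the calculation.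

The answers need a common footing. The level is B3LYP-D3(BJ)/def2-SVP in the gas phase and the energies are given in electronic energy, unless something else is named; a barrier is counted from the complex of the two partners. For the bonds, the bond orders are of Wiberg's kind, in the IAO basis.

Take the height of the transition state. The calculation finds a barrier in electronic energy above the complex of the two partners at B3LYP-D3(BJ)/def2-SVP in the gas phase that comes to 7.0 kcal/mol. Beside it stands a barrier in electronic energy above the complex of the two partners at ωB97M-V/def2-TZVP//B3LYP-D3(BJ)/def2-SVP in the gas phase that comes to 9.2 kcal/mol.

Its place on the path is the next matter. The transition state lies at 44% of the stretch of the path in which the bonds change. A further statement concerns the bonds themselves: judged by how far the bond changes have come, the transition state is early. As for the form of the profile, the path runs in one stage.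

The atoms deserve a look just beyond that place, at the two gaps that become ring bonds, C9-C2 and C4-C7. 50% into the stretch of the path in which the bonds change, the electronic energy at B3LYP-D3(BJ)/def2-SVP in the gas phase stands at 6.7 kcal/mol above the complex of the two partners; C9-C2 is 2.36 Å long (bond order 0.35), C4-C7 is 2.19 Å long (0.43).

The question of sequence now has its place: do the two gaps close in one movement or in turn? C9-C2 reaches half of its change at 61% of the stretch of the path in which the bonds change, and C4-C7 reaches half of its change at 53% of that stretch.

Next to look at are the same two pairs of carbon atoms, this time in the closing part of the stretch. 97% into the stretch of the path in which the bonds change, the electronic energy at B3LYP-D3(BJ)/def2-SVP in the gas phase stands at 30.7 kcal/mol below the complex of the two partners; C9-C2 is 1.74 Å long (bond order 0.88), C4-C7 is 1.59 Å long (0.95).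

The point at 97% of that stretch is not the path's end: its energy stands 11.0 kcal/mol above the minimum at the product end of the path. The step has a -41.7 kcal/mol reaction energy in electronic energy between the minima at the two ends of the path at B3LYP-D3(BJ)/def2-SVP in the gas phase. For steps of this kind the more reliable ωB97M-V/def2-TZVP puts the reaction energy about 9 kcal/mol lower than B3LYP-D3(BJ)/def2-SVP does, which would make it about -51 kcal/mol for this step.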